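`N#CC[N:5]=[N+:2]=[N-:1].C/[CH:9]=[CH:6]\C1CCC1`

A cyanomethyl group sits on N5, the end of the azide chain N5, N2, N1. On the alkene, C9 bears a methyl group and C6 bears a cyclobutyl ring. The step is drawn as `N#CC[N:5]=[N+:2]=[N-:1].C/[CH:9]=[CH:6]\C1CCC1>>C[C@H:9]1[N:5](CC#N)[N:2]=[N:1][C@H:6]1C1CCC1`.

As drawn, from left to right, this step is a 1,3-dipolar cycloaddition of an azide to an alkene.

What must change? N5-C9 forms and N1-C6 forms. C9-C6 drops to a single bond, and N5-N2 drops to a single bond. The drawn product holds a ring of five atoms: N5, N2, N1, C6 and C9.

How high should the barrier be? The forecaster expected a barrier of the ordinary height for an azide with an unactivated alkene. It reasoned that the two substituents on the alkene would raise that barrier somewhat, and that the electron-poor azide would ease it.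

How far downhill should the step go? The forecaster reasoned that turning two pi bonds into two sigma bonds and forming a ring should release a great deal of energy. It expected the new ring and the cis placing of the two alkyl groups to temper that gain.

To put a number on the climb, here the level is ωB97M-V/def2-TZVP//B3LYP-D3(BJ)/def2-SVP in the gas phase, energies are told in electronic energy and a barrier is measured from the separated molecules, save where something else is named. The calculation finds a barrier of 17.4 kcal/mol at ωB97M-V/def2-TZVP//B3LYP-D3(BJ)/def2-SVP in the gas phase, in electronic energy, above the separated molecules. On this climb, the blind forecast of 24.0 kcal/mol for the barrier in electronic energy above the separated molecules at ωB97M-V/def2-TZVP//B3LYP-D3(BJ)/def2-SVP in the gas phase was 6.6 kcal/mol too high.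

Does the count have another starting point? The two partners also settle into a minimum at the reactant end of the path, and the same saddle point then carries a barrier of 22.6 kcal/mol at ωB97M-V/def2-TZVP//B3LYP-D3(BJ)/def2-SVP in the gas phase, in electronic energy, above the complex of the two partners. How far apart do the two zeros lie where the geometries were optimised? Counted from the complex of the two partners the barrier in electronic energy at B3LYP-D3(BJ)/def2-SVP in the gas phase is 7.0 kcal/mol higher than counted from the separated molecules. One caution: in a basis of this size each partner borrows the other's basis functions once the two are close, which lowers the complex and the transition state by a few kcal/mol against the separated molecules (basis-set superposition).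

What do other levels make of the same structures? One set of structures, the saddle point and the minima on both sides as optimised at B3LYP-D3(BJ)/def2-SVP, gives a barrier in electronic energy above the separated molecules in the gas phase of 11.0 kcal/mol at B3LYP-D3(BJ)/def2-SVP, 9.6 kcal/mol at B3LYP-D3(BJ)/6-31G(d), 15.0 kcal/mol at B3LYP-D3(BJ)/def2-TZVP, 16.2 kcal/mol at M06-2X/6-311+G(d,p) and 17.4 kcal/mol at ωB97M-V/def2-TZVP. Taking these in turn, set against B3LYP-D3(BJ)/def2-SVP, B3LYP-D3(BJ)/6-31G(d)//B3LYP-D3(BJ)/def2-SVP lowers the barrier, counted from the separated molecules, by 1.4 kcal/mol; both barriers are in electronic energy in the gas phase. Next in line, set against B3LYP-D3(BJ)/def2-SVP, B3LYP-D3(BJ)/def2-TZVP//B3LYP-D3(BJ)/def2-SVP raises the barrier, counted from the separated molecules, by 4.0 kcal/mol; both barriers are in electronic energy in the gas phase. For the remaining hybrid functional, set against B3LYP-D3(BJ)/def2-SVP, M06-2X/6-311+G(d,p)//B3LYP-D3(BJ)/def2-SVP raises the barrier, counted from the separated molecules, by 5.2 kcal/mol; both barriers are in electronic energy in the gas phase.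

The surrounding medium comes last among the barriers. Going from the gas phase to a conductor-like polarizable continuum model of acetonitrile at B3LYP-D3(BJ)/def2-SVP, in electronic energy, raises the barrier, counted from the separated molecules, by 1.5 kcal/mol. For the second model of that solvent, going from the gas phase to the SMD (solvation model based on density) continuum model of acetonitrile at B3LYP-D3(BJ)/def2-SVP, in electronic energy, moves the barrier, counted from the separated molecules, by 0.4 kcal/mol: the two values count as about the same. Turning to the other solvent, going from the gas phase to a conductor-like polarizable continuum model of toluene at B3LYP-D3(BJ)/def2-SVP, in electronic energy, moves the barrier, counted from the separated molecules, by 0.9 kcal/mol: the two values count as about the same. For its second model, going from the gas phase to the SMD (solvation model based on density) continuum model of toluene at B3LYP-D3(BJ)/def2-SVP, in electronic energy, moves the barrier, counted from the separated molecules, by 0.1 kcal/mol: the two values count as about the same.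

Where does the step lead?

The path closes with a -29.3 kcal/mol reaction energy at ωB97M-V/def2-TZVP//B3LYP-D3(BJ)/def2-SVP in the gas phase, in electronic energy, between the minima at the two ends of the path. The geometry's own level yields a -24.3 kcal/mol reaction energy at B3LYP-D3(BJ)/def2-SVP in the gas phase, in electronic energy, between the minima at the two ends of the path. The calculation also reports a -36.4 kcal/mol reaction energy at ωB97M-V/def2-TZVP//B3LYP-D3(BJ)/def2-SVP in the gas phase, in electronic energy, between the separate, relaxed molecules of the two sides. The blind forecast of -29.0 kcal/mol for the reaction energy in electronic energy between the separate, relaxed molecules of the two sides at ωB97M-V/def2-TZVP//B3LYP-D3(BJ)/def2-SVP in the gas phase was 7.4 kcal/mol too high.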